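A: Take the step as drawn: `C[C:4]1=[CH:1][CH:3]=[CH:2][C@@H:5]1[SiH3:8]>>C[C:4]1=[CH:5][C@@H:2]([SiH3:8])[CH:3]=[CH:1]1`. The forecaster thought first of the silicon: a large, polarizable atom with low-lying empty orbitals should be able to bridge two carbons at once.

B: Before we follow that thought, what can anyone read off the drawing?

A: The ring has five members. On the left, C5 carries the silyl group and a hydrogen, and its neighbour C4 carries the methyl group. The double bonds of the ring are C1-C4 and C2-C3. On the right, the silyl group stands on C2, and the methyl group is still on C4, with C5 now lying between those two carbons. Si8-C2 forms and Si8-C5 breaks. C5-C4 and C3-C1 each rise to a double bond, while C2-C3 and C1-C4 each drop to a single bond. The step drawn here, read from left to right, is a [1,5]-sigmatropic shift of a silyl group around a cyclopentadiene ring.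

B: What did the forecaster make of the cost of that move?

A: It reasoned that the transferring silicon-carbon bond was long and weak, and it expected the bridged saddle point to be easy to reach.

B: What shape did it give that saddle point?

A: The forecaster pictured silicon above the midpoint of the ring edge between C2 and C5. It expected partial bonds from silicon to both carbons. Both distances should be stretched beyond a normal single bond.

B: The methyl group makes the two ends different. What was its role in the forecast?

A: It was expected to break the symmetry only weakly. The forecaster judged that the methyl group would favour the product slightly, and that the transition state should be central. It expected the forming Si8-C2 to be marginally shorter than the breaking Si8-C5.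

B: Then let us go to the calculation and begin with the distances to silicon. Where do they start and end?

A: The path opens with Si8-C5 at 1.92 Å at the reactant end of the path and closes with Si8-C2 at 1.92 Å at the product end of the path.

B: And between those two ends?

A: For the bond that forms, the optimised structure has Si8-C2 at 2.14 Å at the transition state. The forecast of 2.15 Å for Si8-C2 was 0.01 Å too long, which counts as a hit. For the bond that breaks, the computed geometry has Si8-C5 at 2.14 Å. The forecast of 2.20 Å for Si8-C5 was 0.06 Å too long, which counts as a hit.

B: How do the two distances compare?

A: Si8-C2 at the transition state, 2.14 Å, and Si8-C5, 2.14 Å, are about the same.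

B: Can we go beyond distances and look at the bonding itself?

A: Yes. By bond order is meant the Wiberg bond order in the IAO basis, by charge the IAO charge, at B3LYP-D3(BJ)/def2-SVP. Silicon is bound to the two carbons with an Si8-C2 bond order of 0.44 at the transition state and an Si8-C5 bond order of 0.43.

B: And the four ring bonds whose order changes?

A: The pair heading for double bonds shows a C5-C4 bond order of 1.32 and a C3-C1 bond order of 1.45. The pair heading for single bonds shows a C2-C3 bond order of 1.34 and a C1-C4 bond order of 1.41.

B: How far along are the two bonds to silicon?

A: Si8-C2 stands at 51% of its change in bond order, and Si8-C5 stands at 50% of its change in bond order. On average the two forming and breaking bonds stand at 50% of their change in bond order. The calculation assigns the step a synchronicity of 0.99 at the transition state. The blind forecast that the transition state would be central holds: the transition state is central.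

B: What happens to the charges on the atoms involved?

A: On the carbon that loses silicon, the path goes from -0.36 e on C5 at the reactant end of the path to -0.26 e on C5 at the transition state. On the carbon that receives it, the path goes from -0.17 e on C2 at the reactant end of the path to -0.25 e on C2 at the transition state. The migrating atom itself goes from 0.65 e on Si8 at the reactant end of the path to 0.68 e on Si8 at the transition state.

B: That leaves the energy. What is the profile like?

A: What follows is free energy (low modes after Grimme, 1 M) at B3LYP-D3(BJ)/def2-TZVP on geometries from B3LYP-D3(BJ)/def2-SVP in the gas phase wherever nothing else is named, with each barrier counted from the minimum at the reactant end of the path. The path has a single stage.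

B: How do the two ends compare?

A: Between them stands a -0.1 kcal/mol reaction energy in free energy (low modes after Grimme, 1 M) between the minima at the two ends of the path at B3LYP-D3(BJ)/def2-TZVP//B3LYP-D3(BJ)/def2-SVP in the gas phase.

B: Does a continuum medium change the climb?

A: Going from the gas phase to the SMD (solvation model based on density) continuum model of acetonitrile at B3LYP-D3(BJ)/def2-SVP, in electronic energy, moves the barrier, counted from the reactant at its lowest located minimum, by 0.2 kcal/mol, which counts as about the same. Going from the gas phase to the SMD (solvation model based on density) continuum model of toluene at B3LYP-D3(BJ)/def2-SVP, in electronic energy, moves the barrier, counted from the reactant at its lowest located minimum, by 0.1 kcal/mol, which counts as about the same.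

B: And the climb itself, across the methods?

A: With the saddle point and the minima on both sides kept as optimised at B3LYP-D3(BJ)/def2-SVP, the barrier in free energy (low modes after Grimme, 1 M) above the minimum at the reactant end of the path in the gas phase comes to 15.0 kcal/mol at B3LYP-D3(BJ)/def2-SVP, 12.4 kcal/mol at PBE0-D3(BJ)/def2-SVP, 15.1 kcal/mol at ωB97X-D/6-311+G(d,p), 14.2 kcal/mol at ωB97X-D/def2-TZVP and 14.8 kcal/mol at B3LYP-D3(BJ)/def2-TZVP. The blind forecast of 15.0 kcal/mol for the barrier in free energy (low modes after Grimme, 1 M) above the minimum at the reactant end of the path at B3LYP-D3(BJ)/def2-TZVP//B3LYP-D3(BJ)/def2-SVP in the gas phase was 0.2 kcal/mol too high, which counts as a hit.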